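How far can the median of a class stand in for one of its members? The question is put here to one rearrangement, and the place to start is the drawing.

The reactant is `C[C:3](C)=[N:6][NH:2][C:8](=O)O`. In it C3 bears two methyl groups and is drawn with a double bond to N6; N6 is joined to N2, which carries one hydrogen, and N2 holds the carboxyl carbon C8. The product is `C[C:3](C)=[N+:6]([C:8](=O)O)[NH-:2]`. The carboxyl group now stands on N6, which is drawn with a positive formal charge, while N2 keeps its hydrogen and is drawn with a negative one. N6 and N2 remain bonded to one another on both sides of the arrow. Read off the drawings, the change is a shift of C8 from one nitrogen to its neighbour: C8-N6 forms and N2-C8 breaks. One neutral molecule becomes one molecule with separated formal charges.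

How high does the carboxyl group have to go on its way across the nitrogen-nitrogen bond? A word on conventions is needed at this point: the level is ωB97M-V/def2-TZVP//B3LYP-D3(BJ)/def2-SVP in the gas phase and the energies are given in electronic energy, unless something else is named; a barrier is counted from the minimum at the reactant end of the path. For the migration the calculation finds a barrier of 62.1 kcal/mol in electronic energy above the minimum at the reactant end of the path at ωB97M-V/def2-TZVP//B3LYP-D3(BJ)/def2-SVP in the gas phase. What of the charge-separated product? The path ends with a reaction energy of 43.3 kcal/mol in electronic energy between the minima at the two ends of the path at ωB97M-V/def2-TZVP//B3LYP-D3(BJ)/def2-SVP in the gas phase.

With the case's own values in hand, the class can be brought in. What joins its members, and how many were counted?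

The class is defined by the bonds that form, break and change their bond order (C8-N6 forms, N2-C8 breaks, and C3-N6 changes its bond order), by one reactant molecule and by the RGD1 data set, computed anew at B3LYP-D3(BJ)/def2-SVP; nothing else is shared by rule. The numbers of the class are counted over 38 of the reactions of this class from the RGD1 data set that we have computed anew, each with a path of our own that joins its two ends.

The anchor of the class is a median barrier of the class of 57.8 kcal/mol in electronic energy above the minimum at the reactant end of the path. The spread below it is marked by a 10th-percentile barrier of the class of 24.8 kcal/mol. The energy change along the paths of the class is described by a median reaction energy of the class of 20.4 kcal/mol in electronic energy.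

What does the card offer for the present rearrangement when this one is set aside? In the comparison, the class card's estimate of 57.2 kcal/mol for the barrier in electronic energy above the minimum at the reactant end of the path at ωB97M-V/def2-TZVP//B3LYP-D3(BJ)/def2-SVP in the gas phase, made without this reaction, came out 4.9 kcal/mol too low. How reliable the procedure is over the counted set is told by a mean absolute error of 16.0 kcal/mol for the card's own estimate of the barrier in electronic energy (the median of the other members), each member left out in turn.

The same question can be asked of geometry. Where do the two changing bonds stand at the saddle points of the class? The forming bond has a median C8-N6 length of 1.72 Å at the transition states of the class, with a 10th-percentile C8-N6 length of 1.57 Å. For the breaking bond there is a 10th-percentile N2-C8 length of 1.58 Å.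

The optimised saddle point of this reaction shows lengths of 1.50 Å for C8-N6 and 1.73 Å for N2-C8 at the transition state. For the forming bond, the class card's estimate of 1.73 Å for C8-N6 at the transition state, made without this reaction, came out 0.23 Å too long. For the breaking bond, the class card's estimate of 1.75 Å for N2-C8 at the transition state, made without this reaction, came out 0.02 Å too long.

Which of the two bonds has come further at the saddle point? To speak of progress a definition is required: by bond order is meant the Wiberg bond order in the IAO basis, at B3LYP-D3(BJ)/def2-SVP. On that footing, at the transition state, C8-N6 is further along than N2-C8. As to its place on the path, this is a late transition state.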